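Exam question: for the step `CC(C)(C)OC(=O)[c:1]1[n:7][n:4][cH:6][n:10][n:2]1.[CH:5]#[CH:11]>>CC(C)(C)OC(=O)[C@@:1]12[N:7]=[N:4][C@@H:6]([N:10]=[N:2]1)[CH:11]=[CH:5]2`, how high is the barrier, and how far does that number differ from one level of theory to another?

Two bonds form, C1-C5 and C6-C11, and they tie the alkyne carbons C5 and C11 to the two ring carbons that lie opposite each other. C1 carries the ester group and C6 carries a hydrogen. As drawn, no atom leaves in this step and no bond breaks outright; the bonds that give way do so in order only. C1-N2, C1-N7, N4-C6 and N10-C6 drop to single bonds. N2-N10 and N7-N4 rise to double bonds, and C5-C11 drops to a double bond. C1 and C6 end up as bridgeheads, joined by three bridges of two atoms each: N7-N4, N2-N10 and C5-C11.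

The step drawn here, read from left to right, is a Diels-Alder reaction of an azine with an alkyne.

The saddle point and the minima on both sides were optimised at B3LYP-D3(BJ)/def2-SVP in the gas phase, and every other level used here is a single point on those structures. Here the level is B3LYP-D3(BJ)/def2-SVP in the gas phase, energies are told in electronic energy and a barrier is measured from the complex of the two partners, save where something else is named. What does a single point at M06-2X/6-311+G(d,p) do to the barrier? And what does one at ωB97M-V/def2-TZVP do?

Taking the two in that order, with B3LYP-D3(BJ)/def2-SVP as the reference, M06-2X/6-311+G(d,p)//B3LYP-D3(BJ)/def2-SVP gives a barrier, counted from the complex of the two partners, that is 1.8 kcal/mol higher, in electronic energy in the gas phase. For the second, with B3LYP-D3(BJ)/def2-SVP as the reference, ωB97M-V/def2-TZVP//B3LYP-D3(BJ)/def2-SVP gives a barrier, counted from the complex of the two partners, that is 2.5 kcal/mol higher, in electronic energy in the gas phase. How high, then, is the barrier at each of the three levels? For this saddle point, keeping the structures of the saddle point and of the minima on both sides as B3LYP-D3(BJ)/def2-SVP gave them, the barrier in electronic energy above the complex of the two partners in the gas phase is 16.8 kcal/mol at B3LYP-D3(BJ)/def2-SVP, 18.6 kcal/mol at M06-2X/6-311+G(d,p) and 19.3 kcal/mol at ωB97M-V/def2-TZVP.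

One question remains, and it concerns the two ends of the path: the complex of the alkyne with the ring compound, and the bridged product. How far apart do they lie? The calculation arrives at a reaction energy of -40.0 kcal/mol between the minima at the two ends of the path, in electronic energy at B3LYP-D3(BJ)/def2-SVP in the gas phase. Next comes a reaction energy of -39.4 kcal/mol between the minima at the two ends of the path, in electronic energy at M06-2X/6-311+G(d,p)//B3LYP-D3(BJ)/def2-SVP in the gas phase. Third comes a reaction energy of -40.5 kcal/mol between the minima at the two ends of the path, in electronic energy at ωB97M-V/def2-TZVP//B3LYP-D3(BJ)/def2-SVP in the gas phase.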